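In `c1coc(-[c:2]2nc[cH:4][n:5][n:6]2)c1.Fc1cccc([C:7]#[CH:8])c1>>Fc1cccc(-[c:7]2[cH:4]cn[c:2](-c3ccco3)[cH:8]2)c1.[N:5]#[N:6]` the bonds to be made are C2-C8 and C4-C7, and the bonds to be broken are C2-N6 and N5-C4. As drawn, from left to right, this step is a Diels-Alder reaction of a triazine or pyridazine with an alkyne in which dinitrogen leaves in the same kinetic step. From the saddle point the path followed at this level leads down to the aromatic ring and dinitrogen and passes the bicyclic adduct's geometry without stopping at a minimum.

What is the first molecule? `c1coc(-[c:2]2nc[cH:4][n:5][n:6]2)c1` is a six-membered ring with three nitrogens. N5 and N6 are bonded to each other, and the third nitrogen, which has no label, stands between C2 and an unlabelled carbon bearing hydrogen. C2 is bonded to N6 and to that third nitrogen, and it bears a furan ring through the furan carbon next to the oxygen. C4 bears hydrogen and is bonded to N5 and to the unlabelled carbon.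

What is the second molecule? `[CH:8]#[C:7]c1cccc(F)c1` is a terminal alkyne. C8 bears hydrogen, and C7 bears a benzene ring with fluorine at the meta position.

Which atoms meet? Each way round the ring from C2 to C4 passes two atoms. C2 bonds to C8, the alkyne carbon with hydrogen, and C4 bonds to C7, the alkyne carbon with the aryl group.

What leaves, and what is new? N5 and N6 leave as `[N:5]#[N:6]`, in which N5-N6 is a triple bond. The other product, `Fc1cccc(-[c:7]2[cH:4]cn[c:2](-c3ccco3)[cH:8]2)c1`, is a pyridine, and its new ring bonds are C2-C8 and C4-C7. C7-C8, drawn as a triple bond in the alkyne, is a ring bond of the pyridine. In that ring C2 bears the furan ring, C7 bears the fluorophenyl group, and C4 and C8 each bear hydrogen.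

Geometries from B3LYP-D3(BJ)/def2-SVP; on them electronic energies in the gas phase, barriers from the separated molecules. From B3LYP-D3(BJ)/def2-SVP to ωB97M-V/def2-TZVP this step's barrier goes from 22.4 kcal/mol to 24.4 kcal/mol: by +2.0 kcal/mol. Of its class 296 steps are computed alike: for them that move has a median of +4.1 kcal/mol, and eight of ten lie between +3.0 kcal/mol and +6.4 kcal/mol: this step lies under the lower end of that span. The class's median added to the barrier at B3LYP-D3(BJ)/def2-SVP estimates the barrier at ωB97M-V/def2-TZVP for a next step computed alike, 2.3 kcal/mol being the allowance: in the class itself that held for eight of ten or more of the steps. Left as it stands, this step's 22.4 kcal/mol at B3LYP-D3(BJ)/def2-SVP lies 2.0 kcal/mol from its barrier at ωB97M-V/def2-TZVP; counting the median in, the sum is 26.5 kcal/mol, the distance 2.1 kcal/mol: within the allowance; here the barrier at B3LYP-D3(BJ)/def2-SVP taken as it is lies nearer than the sum; the allowance is the longer of the span's two sides from the median, so a step beyond the end nearer the median can still lie within the allowance. This step belongs to the 296 steps counted.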